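Student: In this rearrangement of an allyl cyanate, how do I follow the bonds from one end of the path to the other, and where does the top of the hill sit?

Tutor: Begin with the ring of atoms in which the bonds change. Trace it through the labelled reactant `CNC(=O)/[CH:3]=[CH:2]/[CH2:9][O:6][C:5]#[N:4]`: N4, C5, O6, C9, C2 and C3. Five links of this chain are already bonds in the drawing. N4 and C3 are its two ends, and they are joined in the product `CNC(=O)[C@@H:3]([CH:2]=[CH2:9])[N:4]=[C:5]=[O:6]`. At the transition state the reacting atoms form a ring of six atoms, and the amide carbonyl is s-cis to the reacting C2-C3 double bond.

Now read the changes off the two drawings. N4-C3 forms. O6-C9 breaks. The four bonds in between shift their order. C5-O6 rises to a double bond, and C9-C2 rises to a double bond as well. N4-C5 goes from triple to double, and C2-C3 drops to a single bond. The cyanate group thereby turns into an isocyanate group on C3, the carbon next to the amide carbonyl, and C9 ends as a terminal methylene carbon.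

The drawings leave three things open. Do the breaking and the forming bond change as a pair or one by one? Where on the path does the transition state lie? How high is the barrier?

Two conventions come before the walk. On the bonds, bond orders are Wiberg bond orders in the IAO basis and charges are IAO charges. On the energies, what follows is electronic energy at B3LYP-D3(BJ)/def2-SVP in the gas phase wherever nothing else is named, with each barrier counted from the minimum at the reactant end of the path.

Look at the reactant end and keep your eye on two distances, the gap between N4 and C3 and the bond from O6 to C9. There, 1% into the stretch of the path in which the bonds change, the electronic energy at B3LYP-D3(BJ)/def2-SVP in the gas phase stands at 4.5 kcal/mol above the minimum at the reactant end of the path; N4-C3 is 2.78 Å long (bond order 0.02), O6-C9 is 1.54 Å long (0.78).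

Next, the question of sequence. The calculation finds that along the path O6-C9 changes before N4-C3. Each bond has a marker for this: O6-C9 reaches half of its change at 26% of the stretch of the path in which the bonds change, while N4-C3 reaches half of its change at 67% of that stretch.

Where is the top of the hill among these markers? On the same scale, the transition state lies at 33% of that stretch. In terms of bond progress, judged by how far the bond changes have come, the transition state is early.

Now the height. The path itself has a barrier of 11.8 kcal/mol in electronic energy above the minimum at the reactant end of the path at B3LYP-D3(BJ)/def2-SVP in the gas phase. A second energy evaluated on the same geometries yields a barrier of 17.2 kcal/mol in electronic energy above the minimum at the reactant end of the path at ωB97M-V/def2-TZVP//B3LYP-D3(BJ)/def2-SVP in the gas phase.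

Does anything interrupt the walk past the top, such as a resting place between the two bond changes? According to the computed profile, the path runs in one stage.

Finally go to the product end and look at the same two distances again, now with the isocyanate nitrogen attached to C3 and the oxygen free of C9: 100% into the stretch of the path in which the bonds change, the electronic energy at B3LYP-D3(BJ)/def2-SVP in the gas phase stands at 17.5 kcal/mol below the minimum at the reactant end of the path; N4-C3 is 1.54 Å long (bond order 0.87), O6-C9 is 2.79 Å long (0.01).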